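Exam question: trace this reaction from its two reactants to its product, naming the bonds that change, the height of the barrier and the place of the transition state.

At the reactant end of the path stand two separate molecules, and the reaction as drawn is `C/[CH:4]=[N+:6](/C)[O-:5].FC(F)C[C:1]#[CH:7]>>C[C@@H:4]1[N:6](C)[O:5][C:1](CC(F)F)=[CH:7]1`. As drawn, from left to right, this step is a 1,3-dipolar cycloaddition of a nitrone to an alkyne.

In the nitrone, C4 carries a methyl group and one hydrogen and is joined by a double bond to N6. N6 carries another methyl group and a formal positive charge. O5 is bonded to N6 alone and carries a formal negative charge. In the alkyne, C1 and C7 share a triple bond; C7 is the terminal carbon with its hydrogen, and C1 carries the difluoroethyl chain.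

Comparing the two sides of the arrow, two bonds form: C4-C7 and O5-C1. The drawn product holds a ring of five atoms, C4, N6, O5, C1 and C7. In that ring, C4-N6 drops to a single bond, and C7-C1 is drawn as a double bond. N6-O5 is drawn as a single bond on both sides. Neither N6 nor O5 carries a formal charge in the product, the difluoroethyl chain stays on C1, and C4 is a stereocentre.

To follow the path, note that unless something else is named, an energy here is an electronic energy at B3LYP-D3(BJ)/def2-SVP in the gas phase and a barrier is counted from the complex of the two partners. Note also that charges are IAO charges and bond orders are Wiberg bond orders in the IAO basis.

The atoms to watch are C4 and C7, and O5 and C1. In the calculation, 3% into the stretch of the path in which the bonds change, the electronic energy at B3LYP-D3(BJ)/def2-SVP in the gas phase stands at 7.6 kcal/mol above the complex of the two partners; C4-C7 is 2.60 Å long (bond order 0.06), O5-C1 is 2.53 Å long (0.06).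

How high is the barrier on this path? This path has a 16.0 kcal/mol barrier at B3LYP-D3(BJ)/def2-SVP in the gas phase, in electronic energy, above the complex of the two partners. Right beside it stands a 19.0 kcal/mol barrier at ωB97M-V/def2-TZVP//B3LYP-D3(BJ)/def2-SVP in the gas phase, in electronic energy, above the complex of the two partners.

Where does the transition state lie? The transition state comes at 37% of the stretch of the path in which the bonds change.

Is it early or late, judged by the two forming bonds? Early or late is judged here by the bond orders: on average the two forming bonds have come 31% of their way at the transition state (early under 40%, late over 60%), which makes it early; the place on the way, in per cent of the stretch, is a second measure. Along the path the bonds change in one stage.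

Beyond the transition state, the bonds to read again are C4-C7 and O5-C1. On the computed path, 98% into the stretch of the path in which the bonds change, the electronic energy at B3LYP-D3(BJ)/def2-SVP in the gas phase stands at 31.4 kcal/mol below the complex of the two partners; C4-C7 is 1.55 Å long (bond order 0.96), O5-C1 is 1.48 Å long (0.95). The path goes on beyond the point at 98% of that stretch: the energy there is still 8.7 kcal/mol above the minimum at the product end of the path. The calculation gives a reaction energy of -40.1 kcal/mol at B3LYP-D3(BJ)/def2-SVP in the gas phase, in electronic energy, between the minima at the two ends of the path.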